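`[Au+:2]<-1(<-[C:4](C)#[C:1]1c1cnc(Nc2ccc(cc2)N(C)c2ccc(cc2)Cl)nc1[NH2:3])<-[C:5]1N(C=CN1c1c(cccc1C)C)c1c(C)cccc1C`

You asked what really happens at the gold in this step, and the quickest answer begins with what stays put. On both sides sit the pyrimidine ring, its arylamino arm with the methyl and chlorophenyl groups on the far nitrogen, the methyl group on C4, and the bond Au2-C5. Here is the step: `[Au+:2]<-1(<-[C:4](C)#[C:1]1c1cnc(Nc2ccc(cc2)N(C)c2ccc(cc2)Cl)nc1[NH2:3])<-[C:5]1N(C=CN1c1c(cccc1C)C)c1c(C)cccc1C>>[Au:2]([C:1]1=[C:4]([NH2+:3]c2c1cnc(Nc1ccc(N(c3ccc(Cl)cc3)C)cc1)n2)C)<-[C:5]1N(c2c(C)cccc2C)C=CN1c1c(cccc1C)C`

The step is the attack of an ortho heteroatom on an aryl alkyne bound to gold. Read the left side first: C1 and C4 form the alkyne, held side-on by Au2, while C1 carries the pyrimidine and N3 is the amino group on the neighbouring ring carbon. The ligands of Au2 at the start include a dixylyl imidazolylidene carbene. Both energies and geometries rest on a neural network potential, OrbMol v2. The system is a cation with one charge, treated without a counterion.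

Now the right side. In the drawing C4-N3 forms, and Au2-C4 breaks. A new ring now runs through C1, C4, N3 and the pyrimidine carbons between them, Au2 stays on C1, and the drawn plus sign has passed from Au2 to N3, which still carries its hydrogens.

How far along are those bonds at the top of the crossing? C4-N3 is 2.24 Å at the transition state and 1.53 Å at the end. Au2-C4 is 2.88 Å in the transition structure, against 2.25 Å at the start and 3.12 Å at the end.

Does Au2 slide onto C1 as it leaves C4? At the saddle point Au2-C1 is 2.08 Å; it is 2.24 Å at the start and 2.04 Å at the end. At the transition state the angle Au2-C1-C4 comes to 117°; it is 74° at the start and 134° at the end.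

What becomes of the alkyne itself? C1-C4 is 1.23 Å at the start, 1.27 Å at the saddle point and 1.34 Å at the end.

Does the carbene keep its place on the gold? Au2-C5 is 2.03 Å at the start, 2.03 Å at the saddle point and 2.04 Å at the end. At the transition state the angle C5-Au2-C1 is 169°, at the end 171°.

And what does the step cost? OrbMol v2 approximates ωB97M-V/def2-TZVPD, and a small network taught at this level on like steps corrected its electronic energies. Zero-point energy is left out of the electronic energies. The zero is the starting form, in gas-phase electronic energy, unless said otherwise. The step faces a 23.8 kcal/mol barrier in electronic energy. The barrier is that of a single initial conformer. The same crossing carries 26.0 kcal/mol as the free energy of activation at 298 K and one atmosphere (Grimme's treatment of low modes). The correction enters the electronic energy only, and the thermal terms are the potential's own.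

Does the new ring pay for the climb? Counted from the start, the final form is 5.8 kcal/mol higher in electronic energy. In free energy at 298 K the end lies at 10.9 kcal/mol against the start. This is a single step of the cycle, from a complex taken as formed.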